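Which groups sit on the reacting atoms of `CO[C:6]([O:5][CH2:1][C:9](c1ccccc1)=[CH2:2])=[S:4]>>CO[C:6](=[O:5])[S:4][CH2:2][C:9](c1ccccc1)=[CH2:1]`? In the reactant, C6 carries a methoxy group, a double bond to S4 and a single bond to O5. O5 is joined to C1, a methylene carbon. C1 is joined to C9, which bears a phenyl ring and a double bond to C2, the methylene end of the alkene.

As drawn, from left to right, this step is a concerted [3,3] rearrangement of an O-allylic thiono compound to the S-allylic thiolo compound.

Which bonds form and break? S4-C2 forms and O5-C1 breaks.

What else is new in the product? C6-O5 rises to a double bond, giving a carbonyl group at C6, and S4-C6 drops to a single bond, leaving S4 between C6 and C2. C1-C9 rises to a double bond, making C1 the new methylene end of the alkene, and C9-C2 drops to a single bond, leaving C2 a methylene carbon on sulfur.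

What do the reacting atoms form at the saddle point? S4, C6, O5, C1, C9 and C2 form a ring of six atoms, a chair.

The geometries come from B3LYP-D3(BJ)/def2-SVP; the barriers, electronic energies in the gas phase, count from the reactant at its lowest located minimum. At M06-2X/def2-TZVP this step's barrier is 33.1 kcal/mol, at ωB97M-V/def2-TZVP 31.4 kcal/mol: a move by -1.7 kcal/mol. For that change the class's median is -1.1 kcal/mol over 201 steps computed alike; eight of ten lie between -1.5 kcal/mol and -0.6 kcal/mol; this step lies under the lower end of that span. The barrier at ωB97M-V/def2-TZVP of a next step computed alike is estimated by its barrier at M06-2X/def2-TZVP with the class's median added, give or take 0.5 kcal/mol: eight of ten or more of the counted steps lay inside. With nothing added this step's barriers at M06-2X/def2-TZVP and at ωB97M-V/def2-TZVP lie 1.7 kcal/mol apart; with the median added the sum reads 32.0 kcal/mol and misses by 0.6 kcal/mol: outside the allowance. This step belongs to the 201 steps counted.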